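Question: for the reaction `C[C:5]#[CH:6].[H]/N=[CH:7]/[CH2:4]N>>C[CH:5]=[CH2:6].N=[C:7]=[CH:4]N`, which bonds change, where does the transition state lie, and how high is the barrier?

C5 of the alkyne carries a methyl group, and C6 at the other end of the triple bond carries a single hydrogen. In the second reactant, C4 carries an amino group, H4 and one further hydrogen, and it is joined to C7. C7 carries H7 and a double bond to the imine nitrogen, which bears its own hydrogen. The product side shows that nitrogen, C7 and C4 in a chain linked by two double bonds, with the amino group still on C4. Two bonds form, C5-H4 and C6-H7, and two break, H4-C4 and H7-C7. C4-C7 rises to a double bond, and C5-C6, drawn triple, is drawn double on the product side. C5, C6, H7, C7, C4 and H4 form a ring of six atoms at the transition state.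

The forecaster reasoned that the amino group on C4 would push electron density into H4-C4 and make H4 easy to release. It thought the bond from H7 to the trigonal C7 would be stiffer and harder to break. The forecaster concluded that C5-H4 should change before H7-C7. The forecaster argued that the cumulated product would cost a part of what the alkyne would gain on its way to the alkene, so the transition state should be central. It expected a single stage through one transition state, with no hidden intermediate. The forecaster argued that a carbon-based donor would lack the pull of a nitrogen-based one, which should push the barrier up.

Now the path. What follows is electronic energy at B3LYP-D3(BJ)/def2-SVP in the gas phase wherever nothing else is named, with each barrier counted from the complex of the two partners. By bond order is meant the Wiberg bond order in the IAO basis, by charge the IAO charge. For H4 and H7, at 3% of the stretch of the path in which the bonds change the electronic energy at B3LYP-D3(BJ)/def2-SVP in the gas phase is 29.1 kcal/mol above the complex of the two partners, with C5-H4 at 1.91 Å (bond order 0.05), C6-H7 at 1.74 Å (0.08), H4-C4 at 1.11 Å (0.90), H7-C7 at 1.11 Å (0.86). Where does the transition state lie? The transition state comes at 48% of the stretch of the path in which the bonds change. The blind forecast that the transition state would be central holds: judged by how far the bond changes have come, the transition state is central. For the same two hydrogens, at 48% of the stretch of the path in which the bonds change the electronic energy at B3LYP-D3(BJ)/def2-SVP in the gas phase is 54.1 kcal/mol above the complex of the two partners, with C5-H4 at 1.41 Å (bond order 0.41), C6-H7 at 1.34 Å (0.49), H4-C4 at 1.34 Å (0.52), H7-C7 at 1.38 Å (0.45). The point at 48% of that stretch is not the path's end: its energy stands 61.9 kcal/mol above the minimum at the product end of the path. The calculation gives a reaction energy of -7.8 kcal/mol in electronic energy between the minima at the two ends of the path at B3LYP-D3(BJ)/def2-SVP in the gas phase.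

How high is the barrier? The climb comes out as a barrier of 54.1 kcal/mol in electronic energy above the complex of the two partners at B3LYP-D3(BJ)/def2-SVP in the gas phase. Beside it stands a barrier of 64.1 kcal/mol in electronic energy above the complex of the two partners at ωB97M-V/def2-TZVP//B3LYP-D3(BJ)/def2-SVP in the gas phase. The blind forecast of 38.0 kcal/mol for the barrier in electronic energy above the complex of the two partners at B3LYP-D3(BJ)/def2-SVP in the gas phase came out 16.1 kcal/mol too low.

Do the bonds change together or one after the other? Along the path C6-H7 and C5-H4 change together, and along the path H7-C7 and H4-C4 change together. Now the sequence of C5-H4 and H7-C7. The blind forecast that C5-H4 would change before H7-C7 along the path has the numbers leaning against it: the bond orders put H7-C7 ahead, though the lead is not wide enough on every measure for a firm call. As for the shape of the path, the forecast that the path would run in one stage holds: the path has a single stage.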